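The forecaster's first thought on seeing the structures was that the alkene would get little electronic help or hindrance from its one substituent. The forecaster saw the structures, the bonds that change, the method and what was asked, and no number. What stands on the page is this reaction: `[C@@H]1(C[CH:7]=[CH2:1])c2c(c(c(cc2O)OC)C)C(=O)N1c1ccc(OC)cc1.[C:4](#[N+:6][O-:3])c1ccc(F)cc1>>c1cc(N2[C@@H](c3c(O)cc(c(c3C2=O)C)OC)C[C@H:7]2[O:3][N:6]=[C:4]([CH2:1]2)c2ccc(F)cc2)ccc1OC`

This is a cycloaddition of a nitrile oxide to a terminal alkene.

What do the drawings themselves say? On the left stand the substrate, with its terminal alkene on a short side chain, and the fluorophenyl nitrile oxide. Two bonds form, C1-C4 and C7-O3. The product holds a new five-membered ring. In that ring C1-C7 is a single bond and C4-N6 a double bond. C4 carries the fluorophenyl ring, and C7 carries the side chain.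

How high should the barrier be? The forecaster judged the alkene to be unactivated. It reasoned that the barrier should resemble that of a simple alkene with an aryl nitrile oxide. Then the forecaster argued that the two aromatic rings and the phenol of the substrate could bind the nitrile oxide quite strongly. Some of that binding should be lost at the saddle point. That loss would add to a barrier counted from the bound partners.

How long should the two forming bonds be at the transition state? The forecaster expected the carbon-carbon bond to run ahead. It reasoned that the dipole carbon must bend away from linearity and that the terminal carbon was open to attack. The carbon-oxygen bond should be behind it and should measure longer.

Now for the calculation. Behind geometries and energies stands OrbMol v2, which is a neural network potential. The potential aims to copy ωB97M-V with def2-TZVPD. A small network trained on similar steps at the potential's target DFT level corrected geometries and energies alike. Counting starts at the complex of both partners, in gas-phase electronic energy.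

The climb comes first. For this step the calculation arrives at a barrier of 19.0 kcal/mol. The blind guess of 15.0 kcal/mol for the barrier lay 4.0 kcal/mol too low. The barrier is counted from a single arrangement and conformer of the partners, and a lower one is not ruled out.

What does the whole step amount to in energy? Here the figure is an energy change of -43.4 kcal/mol, between the two end minima.

What do the bonds look like at the transition state? GFN2-xTB gave charges and Wiberg bond orders. The two new bonds appear as C1-C4 with a bond order of 0.29 at the saddle point and C7-O3 with a bond order of 0.19. The same structure shows C1-C7 with a bond order of 1.66, C4-N6 with a bond order of 2.04 and N6-O3 with a bond order of 1.39.

Which way does charge go between the two molecules? The substrate has given up electron density at the transition state, and the fluorophenyl nitrile oxide has taken up electron density at the transition state.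

That leaves the distances. The optimised product has C1-C4 measuring 1.51 Å at the path's product end and C7-O3 measuring 1.44 Å at the path's end. The carbon-carbon bond comes first at the saddle point, with C1-C4 at 2.14 Å at the saddle point. The guess of 2.25 Å for C1-C4 turned out 0.11 Å too long. The carbon-oxygen bond appears in the same structure as C7-O3 measuring 2.29 Å at the saddle point. The guess of 2.42 Å for C7-O3 was 0.13 Å too long.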